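Exam question: trace the step `[N-:5]=[N+:2]=[O:1].CC(=O)c1ccc([C:7]#[C:3]C)cc1>>CC(=O)c1ccc(-[c:7]2[o:1][n:2][n:5][c:3]2C)cc1` along its path from the reactant end to the product end, and give its barrier and the place of its transition state.

Answer: Five atoms form the ring in which the bonds change: O1, N2, N5, C3 and C7. Three of them come from `[N-:5]=[N+:2]=[O:1]`, an open chain with N2 in the middle, O1 at one end and N5 at the other. N2 carries the formal positive charge and N5 the formal negative charge. The other two, C7 and C3, are the alkyne carbons of `C[C:3]#[C:7]c1ccc(C(C)=O)cc1`. C7 bears the benzene ring, whose para position holds the acetyl group, and C3 bears the methyl group. As drawn, from left to right, this step is a 1,3-dipolar cycloaddition of nitrous oxide to an alkyne.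

The drawing joins the ends of the chain to the ends of the triple bond: O1 goes to C7, and N5 goes to C3. Two bonds form, O1-C7 and N5-C3, and they close the ring of `CC(=O)c1ccc(-[c:7]2[o:1][n:2][n:5][c:3]2C)cc1`. In that product the ring runs O1, N2, N5, C3, C7 and back to O1, with the aryl group on C7 and the methyl group on C3. C7-C3, a triple bond in the alkyne, is a ring bond in the drawn product. O1-N2 and N2-N5 are ring bonds there as well. Nothing is drawn as breaking, and each of the five ring atoms keeps its old neighbours.

Energies are given in electronic energy at B3LYP-D3(BJ)/def2-SVP in the gas phase and a barrier is counted from the complex of the two partners, unless something else is named, and by bond order is meant the Wiberg bond order in the IAO basis. The atoms to look at are O1 and C7, and N5 and C3. 1% into the stretch of the path in which the bonds change, the electronic energy at B3LYP-D3(BJ)/def2-SVP in the gas phase stands at 19.4 kcal/mol above the complex of the two partners; O1-C7 is 2.45 Å long (bond order 0.06), N5-C3 is 2.38 Å long (0.07).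

How high does the path climb? The climb comes out as a 29.0 kcal/mol barrier in electronic energy above the complex of the two partners at B3LYP-D3(BJ)/def2-SVP in the gas phase. Beside it stands a 33.1 kcal/mol barrier in electronic energy above the complex of the two partners at ωB97M-V/def2-TZVP//B3LYP-D3(BJ)/def2-SVP in the gas phase.

Where does the transition state lie? 31% of the stretch of the path in which the bonds change lies before the transition state.

How far has the change in bond order gone at the transition state? At the transition state the two forming bonds stand, on average, at 26% of their change in bond order; under 40% counts as early and over 60% as late, so it is early; the per cent of the stretch measures something else, the place on the way. The path has a single stage.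

The same atoms, O1 and C7, N5 and C3, come up again on the descent. 74% into the stretch of the path in which the bonds change, the electronic energy at B3LYP-D3(BJ)/def2-SVP in the gas phase stands at 1.3 kcal/mol below the complex of the two partners; O1-C7 is 1.77 Å long (bond order 0.76), N5-C3 is 1.50 Å long (1.03). At 74% of that stretch the path is not yet at its end: the energy there lies 37.6 kcal/mol above the minimum at the product end of the path. Finally comes a reaction energy of -38.9 kcal/mol in electronic energy between the minima at the two ends of the path at B3LYP-D3(BJ)/def2-SVP in the gas phase.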